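When `C=[N+]([O-])CC(=O)OC` meets `C#CCl`, which end of the triple bond ends up on which atom?

Let us begin with the bonds that have to be made and broken, and for that we need the atoms labelled. The two molecules are `COC(=O)C[N+:8](=[CH2:6])[O-:3]` and `Cl[C:7]#[CH:5]`. In the molecule with the ester group, C6 is the methylene end, double-bonded to N8, and O3 is the oxygen on N8, drawn with the negative charge while N8 carries the positive one. In the other molecule, C7 carries the chlorine, C5 carries the hydrogen, and the two are joined by the triple bond. A new ring needs one bond from C6 to the triple bond and one from O3 to the triple bond. Either end of the triple bond can go to C6, and that is your fork.

The substituted carbon at carbon path joins the chlorine-bearing atom to the methylene end: `COC(=O)C[N+:8](=[CH2:6])[O-:3].Cl[C:7]#[CH:5]>>COC(=O)C[N:8]1[CH2:6][C:7](Cl)=[CH:5][O:3]1`. Here C6-C7 forms and O3-C5 forms. The substituted carbon at oxygen path joins them the other way round: `COC(=O)C[N+:8](=[CH2:6])[O-:3].Cl[C:7]#[CH:5]>>COC(=O)C[N:8]1[CH2:6][CH:5]=[C:7](Cl)[O:3]1`. Here C6-C5 forms and O3-C7 forms. Each path makes two new bonds and gives a ring of five atoms: N8, O3, C5, C6 and C7. On both, C6-N8 drops to a single bond, and the triple bond between C5 and C7 is left as a double bond. The two products differ in the place of the chlorine: beside the ring's methylene carbon in one, on the carbon bound to O3 in the other.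

Three things are open. How far have the new bonds come at each transition state? How high is each barrier? And what sets the two transition states apart?

Take the transition states in turn. At each of them the reacting atoms form a ring of five atoms. To follow the bonds we need a measure: the bond orders are of Wiberg's kind, in the IAO basis and the charges are IAO charges, at B3LYP-D3(BJ)/def2-SVP. With C7 going to C6, C6-C7 has made 31% of its change in bond order at the transition state of the substituted carbon at carbon path, and O3-C5 has made 26% of its change in bond order. Now swap the ends of the triple bond and put the same question to the other pair: C6-C5 has made 30% of its change in bond order at the transition state of the substituted carbon at oxygen path, and O3-C7 has made 25% of its change in bond order. Where on each path does that place the saddle point? The transition state is early in both paths.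

Now the heights. The level is ωB97M-V/def2-TZVP//B3LYP-D3(BJ)/def2-SVP in the gas phase, the energies are given in electronic energy and a barrier is counted from the separated molecules, unless something else is named. With both paths starting from the same two molecules, going from the substituted carbon at carbon path to the substituted carbon at oxygen path lowers the barrier in electronic energy above the separated molecules at ωB97M-V/def2-TZVP//B3LYP-D3(BJ)/def2-SVP in the gas phase by 1.5 kcal/mol, from 11.9 kcal/mol to 10.4 kcal/mol. To your question, then: the substituted carbon at oxygen path is favoured over the substituted carbon at carbon path, of the paths computed.

What sets the two transition states apart? Begin with what they have in common: the two paths are about the same in the charge on C6 and the charge on O3, all at the transition state. Look next at the two atoms of the old triple bond, where the paths part. On one path C7 meets C6 and C5 meets O3, and the calculation has a charge of -0.16 e on C7 at the transition state of the substituted carbon at carbon path beside a charge of -0.18 e on C5. On the other path C5 meets C6 and C7 meets O3, and there stand a charge of -0.28 e on C5 at the transition state of the substituted carbon at oxygen path and a charge of -0.07 e on C7.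

What of the two products? The reaction energy in electronic energy between the separate, relaxed molecules of the two sides at ωB97M-V/def2-TZVP//B3LYP-D3(BJ)/def2-SVP in the gas phase on the substituted carbon at oxygen path, -59.1 kcal/mol, is lower than that on the substituted carbon at carbon path, -57.2 kcal/mol. And the barriers at the level used for the geometries? The barrier in electronic energy above the separated molecules at B3LYP-D3(BJ)/def2-SVP in the gas phase on the substituted carbon at carbon path, 6.5 kcal/mol, and that on the substituted carbon at oxygen path, 5.6 kcal/mol, are about the same.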